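Note to self, start at the reacting atoms. The nitrile imine is `[CH:8]#[N+:4][NH-:3]`: a chain of C8, N4 and N3, with C8 bound to N4 by a triple bond. Hydrogen is the only substituent here. C8 carries one, N3 carries one, and N4 in the middle carries none. The formal charges sit on the two nitrogens, plus on N4 and minus on N3. The alkene is `CC/[CH:6]=[CH:7]\C`. C6 bears an ethyl group and one hydrogen, C7 bears a methyl group and one hydrogen, and the ethyl and methyl groups are drawn on the same side of the double bond between C6 and C7. The two molecules give `CC[C@H:6]1[CH:8]=[N:4][NH:3][C@H:7]1C`. The step drawn here, read from left to right, is a 1,3-dipolar cycloaddition of a nitrile imine to an alkene. Two bonds form. C8-C6 joins the carbon end of the nitrile imine to the alkene carbon with the ethyl group, and N3-C7 joins the nitrogen end to the alkene carbon with the methyl group. C6-C7 drops to a single bond. C8-N4 goes from a triple bond to a double bond as drawn. The product holds a new five-membered ring, made up of C6, C8, N4, N3 and C7, and it carries no formal charges. C8 keeps its hydrogen, and N3 keeps its hydrogen and now also bears C7. C6 and C7 each keep their alkyl group and hydrogen, and both are stereocentres as drawn. Both barriers are electronic energies in the gas phase, counted from the separated molecules, on geometries from B3LYP-D3(BJ)/def2-SVP. This step's barrier is 12.7 kcal/mol at B3LYP/def2-SVP and 6.3 kcal/mol at B3LYP-D3(BJ)/def2-SVP: it moves by -6.4 kcal/mol. The 173 steps of its class computed alike show -6.6 kcal/mol in the median for that change, eight of ten between -7.9 kcal/mol and -5.7 kcal/mol: this step lies inside that span. What to allow for on a next step of this class computed alike: 1.3 kcal/mol around the barrier at B3LYP/def2-SVP with the class's median added, as in eight of ten or more of these steps. For this step the sum is 6.1 kcal/mol and the barrier at B3LYP-D3(BJ)/def2-SVP 6.3 kcal/mol: 0.2 kcal/mol apart, within the allowance.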